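Look first at what is drawn: `C[CH2:5][OH:7].COCC[CH:1]=[O:9]>>C[CH:5]=[O:7].COCC[CH2:1][OH:9]`. On the left, C5 carries a methyl group, the hydroxyl oxygen O7 and the hydrogen H5, and H7 sits on O7. C1 is an aldehyde carbon, double bonded to O9, and its chain runs through two methylene groups to a methoxy group. As drawn, from left to right, this step is an uncatalysed transfer of two hydrogens from an alcohol to a carbonyl group.

Which bonds must change? Two bonds break, H5-C5 and O7-H7, and two form, H5-C1 and H7-O9. C5-O7 rises to a double bond, and C1-O9 drops to a single bond.

What should you make of that from the structures alone? The forecaster reasoned that moving both hydrogens with no metal or Lewis acid to polarise the carbonyl should be demanding. The forecaster pictured C5 partly trigonal and C1 partly tetrahedral at the saddle point, with both carbon-hydrogen bonds long. It expected the methyl group on C5 to help. The forecaster judged the chain on C1 an unactivated alkyl substituent. And the two sides? The forecaster reasoned that one alcohol and one aldehyde are exchanged for another pair of the same types. It expected the two sides to lie close, with a bias toward the products. It reasoned that the new hydroxyl group could bind internally to the ether oxygen.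

Now you need a convention. The level is ωB97M-V/def2-TZVP//B3LYP-D3(BJ)/def2-SVP in the gas phase, the energies are given in electronic energy and a barrier is counted from the separated molecules, unless something else is named. The calculation finds a 30.0 kcal/mol barrier at ωB97M-V/def2-TZVP//B3LYP-D3(BJ)/def2-SVP in the gas phase, in electronic energy, above the separated molecules. The blind forecast of 39.0 kcal/mol for the barrier in electronic energy above the separated molecules at ωB97M-V/def2-TZVP//B3LYP-D3(BJ)/def2-SVP in the gas phase lies 9.0 kcal/mol over the calculated value.

What if the two molecules have already met? The path then shows a 34.9 kcal/mol barrier at ωB97M-V/def2-TZVP//B3LYP-D3(BJ)/def2-SVP in the gas phase, in electronic energy, above the complex of the two partners. How far apart do the two zeros lie on the geometry's own level? Counted from the complex of the two partners the barrier in electronic energy at B3LYP-D3(BJ)/def2-SVP in the gas phase is 9.2 kcal/mol higher than counted from the separated molecules. The depth of the complex is no sharp number here: in a double-zeta basis close partners borrow each other's basis functions, and that lowers both the complex and the transition state by a few kcal/mol against the separated molecules.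

Now keep the geometries and change the method. The barrier in electronic energy above the separated molecules in the gas phase, always with the saddle point and the minima on both sides as optimised at B3LYP-D3(BJ)/def2-SVP, comes to 21.7 kcal/mol at B3LYP-D3(BJ)/def2-SVP, 29.2 kcal/mol at M06-2X/6-311+G(d,p), 29.2 kcal/mol at ωB97X-D/6-311+G(d,p) and 30.0 kcal/mol at ωB97M-V/def2-TZVP. Each shift can be stated on its own. Going from B3LYP-D3(BJ)/def2-SVP to M06-2X/6-311+G(d,p)//B3LYP-D3(BJ)/def2-SVP, in electronic energy in the gas phase, raises the barrier, counted from the separated molecules, by 7.5 kcal/mol. In the same way, going from B3LYP-D3(BJ)/def2-SVP to ωB97X-D/6-311+G(d,p)//B3LYP-D3(BJ)/def2-SVP, in electronic energy in the gas phase, raises the barrier, counted from the separated molecules, by 7.5 kcal/mol.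

And a surrounding continuum? The barrier, counted from the separated molecules, rises by 1.6 kcal/mol on the way from the gas phase into a conductor-like polarizable continuum model of acetonitrile, at B3LYP-D3(BJ)/def2-SVP, in electronic energy. With the other model of that solvent, the barrier, counted from the separated molecules, moves by 0.6 kcal/mol on the way from the gas phase into the SMD (solvation model based on density) continuum model of acetonitrile, at B3LYP-D3(BJ)/def2-SVP, in electronic energy: the two values count as about the same. Turn to the second solvent: the barrier, counted from the separated molecules, moves by 1.0 kcal/mol on the way from the gas phase into a conductor-like polarizable continuum model of toluene, at B3LYP-D3(BJ)/def2-SVP, in electronic energy: the two values count as about the same. With its other model, the barrier, counted from the separated molecules, moves by 0.4 kcal/mol on the way from the gas phase into the SMD (solvation model based on density) continuum model of toluene, at B3LYP-D3(BJ)/def2-SVP, in electronic energy: the two values count as about the same.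

Where does the step lead? The step ends on a reaction energy of -2.7 kcal/mol at ωB97M-V/def2-TZVP//B3LYP-D3(BJ)/def2-SVP in the gas phase, in electronic energy, between the separate, relaxed molecules of the two sides. The blind forecast of -2.0 kcal/mol for the reaction energy in electronic energy between the separate, relaxed molecules of the two sides at ωB97M-V/def2-TZVP//B3LYP-D3(BJ)/def2-SVP in the gas phase lies 0.7 kcal/mol over the calculated value and counts as a hit. The path shows a reaction energy of -1.0 kcal/mol at ωB97M-V/def2-TZVP//B3LYP-D3(BJ)/def2-SVP in the gas phase, in electronic energy, between the minima at the two ends of the path. The geometry's own method gives a reaction energy of -0.9 kcal/mol at B3LYP-D3(BJ)/def2-SVP in the gas phase, in electronic energy, between the minima at the two ends of the path.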